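Which bonds are made and broken in `CS[Si:6]SC.C1CC1[SiH3:4]>>CS[SiH:6](SC)[SiH2:4]C1CC1`? Si6-Si4 forms, Si6-H4 forms and Si4-H4 breaks. H4 is bonded to Si4 on the left of the arrow and to Si6 on the right. Si4 carries a three-membered carbon ring on both sides of the arrow. As drawn, from left to right, this step is an insertion of a silylene into the Si-H bond of a hydrosilane. The silylene in this step bears two groups bonded through sulfur on its silicon.

A careful reader asks next where the structures came from, because every energy here rests on them. The saddle point and the minima on both sides were optimised at B3LYP-D3(BJ)/def2-SVP, and each further level is a single point on those geometries. So each number in this text belongs to a named level, and the name has to stay attached to it. For what comes next, here the level is B3LYP-D3(BJ)/def2-SVP in the gas phase, energies are told in electronic energy and a barrier is measured from the separated molecules, save where something else is named.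

Two things are open. How far does the barrier differ from level to level? And what of the reaction energy? The differences come one level at a time, and the barriers themselves only behind them.

What happens at the level that shares its family name with the geometry's own level, on another basis set? In electronic energy in the gas phase, the change from B3LYP-D3(BJ)/def2-SVP to B3LYP/6-31G(d)//B3LYP-D3(BJ)/def2-SVP raises the barrier, counted from the separated molecules, by 7.9 kcal/mol (this shift includes the effect of dropping the dispersion correction). And at the next name in that family? In electronic energy in the gas phase, the change from B3LYP-D3(BJ)/def2-SVP to B3LYP-D3(BJ)/6-31G(d)//B3LYP-D3(BJ)/def2-SVP moves the barrier, counted from the separated molecules, by 0.9 kcal/mol: the two values count as about the same. What of a level from another family, on yet another basis set? In electronic energy in the gas phase, the change from B3LYP-D3(BJ)/def2-SVP to M06-2X/6-311+G(d,p)//B3LYP-D3(BJ)/def2-SVP moves the barrier, counted from the separated molecules, by 0.6 kcal/mol: the two values count as about the same. The last family has two members, and each needs its own answer. For the member that keeps the basis set of the geometry, in electronic energy in the gas phase, the change from B3LYP-D3(BJ)/def2-SVP to PBE0-D3(BJ)/def2-SVP//B3LYP-D3(BJ)/def2-SVP lowers the barrier, counted from the separated molecules, by 5.8 kcal/mol. For the other member, in electronic energy in the gas phase, the change from B3LYP-D3(BJ)/def2-SVP to PBE0-D3(BJ)/def2-TZVP//B3LYP-D3(BJ)/def2-SVP lowers the barrier, counted from the separated molecules, by 6.3 kcal/mol.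

Differences leave one thing unstated: how high is the barrier at each level? The reference point comes out as a barrier of 14.2 kcal/mol at B3LYP-D3(BJ)/def2-SVP in the gas phase, in electronic energy, above the separated molecules. In the same order, the calculation puts the opening entry at a barrier of 22.1 kcal/mol at B3LYP/6-31G(d)//B3LYP-D3(BJ)/def2-SVP in the gas phase, in electronic energy, above the separated molecules. Next stands a barrier of 15.1 kcal/mol at B3LYP-D3(BJ)/6-31G(d)//B3LYP-D3(BJ)/def2-SVP in the gas phase, in electronic energy, above the separated molecules. The other family brings a barrier of 13.6 kcal/mol at M06-2X/6-311+G(d,p)//B3LYP-D3(BJ)/def2-SVP in the gas phase, in electronic energy, above the separated molecules. One member of the last family shows a barrier of 8.4 kcal/mol at PBE0-D3(BJ)/def2-SVP//B3LYP-D3(BJ)/def2-SVP in the gas phase, in electronic energy, above the separated molecules. Its partner shows a barrier of 7.9 kcal/mol at PBE0-D3(BJ)/def2-TZVP//B3LYP-D3(BJ)/def2-SVP in the gas phase, in electronic energy, above the separated molecules.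

That leaves the second question: what energy lies between the two sides of the arrow? The reference point has a reaction energy of -31.4 kcal/mol at B3LYP-D3(BJ)/def2-SVP in the gas phase, in electronic energy, between the separate, relaxed molecules of the two sides. The same sequence of levels begins with a reaction energy of -23.4 kcal/mol at B3LYP/6-31G(d)//B3LYP-D3(BJ)/def2-SVP in the gas phase, in electronic energy, between the separate, relaxed molecules of the two sides. Next stands a reaction energy of -31.2 kcal/mol at B3LYP-D3(BJ)/6-31G(d)//B3LYP-D3(BJ)/def2-SVP in the gas phase, in electronic energy, between the separate, relaxed molecules of the two sides. The other family brings a reaction energy of -30.0 kcal/mol at M06-2X/6-311+G(d,p)//B3LYP-D3(BJ)/def2-SVP in the gas phase, in electronic energy, between the separate, relaxed molecules of the two sides. The last family has a reaction energy of -36.2 kcal/mol at PBE0-D3(BJ)/def2-SVP//B3LYP-D3(BJ)/def2-SVP in the gas phase, in electronic energy, between the separate, relaxed molecules of the two sides. Its partner closes the sequence with a reaction energy of -34.8 kcal/mol at PBE0-D3(BJ)/def2-TZVP//B3LYP-D3(BJ)/def2-SVP in the gas phase, in electronic energy, between the separate, relaxed molecules of the two sides.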